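Start with the ring where the bonds change, and with the reaction as drawn: `CC[C:2]#[N+:6][O-:4].C1[CH:1]=[CH:9]1>>CC[C:2]1=[N:6][O:4][C@H:9]2C[C@@H:1]12`. At the saddle point the reacting atoms form a ring of five atoms; going round it, they are C2, N6, O4, C9 and C1. Three of those come from the nitrile oxide on the left and two from the cyclopropene. Now read the left side atom by atom. In the nitrile oxide, C2 carries the ethyl group and is triple-bonded to N6; N6 bears a formal plus charge, and O4, its only other neighbour, bears a formal minus charge. In the cyclopropene, C1 and C9 share the double bond, each carries one hydrogen, and both are tied to the same methylene carbon, which closes a ring of three carbons. As drawn, C1 and C9 are equivalent, so the labels only record which alkene end meets which end of the other partner. Now the right side. C2 is bonded to C1, and O4 is bonded to C9. Two bonds form in this one step: C2-C1 and O4-C9. C2 keeps its ethyl group and takes on C1 as a new neighbour, and C2-N6 drops to a double bond. C1-C9 drops to a single bond and remains part of the ring of three carbons. The formal charges on N6 and O4 are gone in the product, where N6 is neutral, doubly bonded to C2 and singly bonded to O4. C1 and C9 are the two atoms shared by both rings of the product, and each is drawn as a stereocentre with its one hydrogen.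

Energies are electronic, at B3LYP-D3(BJ)/def2-SVP; the barrier is counted from the complex of the two partners; each number in a solvent rests on single points at the gas-phase geometries and is set against the gas phase; 0.5 kcal/mol or less counts as about the same. The calculation gives this step a barrier of 10.7 kcal/mol in the gas phase. The ethyl group on C2 takes no part in the bonds that change. In acetonitrile the conductor-like model raises the barrier by 0.2 kcal/mol and SMD raises it by 0.2 kcal/mol: both count as about the same as in the gas phase. In toluene the conductor-like model raises the barrier by 0.1 kcal/mol and SMD raises it by 0.4 kcal/mol: both count as about the same as in the gas phase. Between the two solvents in the conductor-like model the barrier differs by 0.1 kcal/mol, which counts as about the same. The methylene carbon joined to C1 and C9 has no bond that changes. By charge is meant the IAO charge. The labelled atoms are C2, the carbon bearing the ethyl group, then N6, the nitrogen, O4, the oxygen, and C1 and C9, the two alkene carbons; at them C2-C1 and O4-C9 form, C2-N6 drops to a double bond and C1-C9 drops to a single bond. Signs aside, the labelled atoms bear about as much charge at the transition state as at the reactant end of the path. Take 100 steps computed alike whose labelled atoms bear about as much charge, signs aside, at the transition state: acetonitrile in the conductor-like model lowers the barrier in 51 of them, leaves it about the same in 33 and raises it in 16; this step is among the 33 with about the same barrier; in SMD acetonitrile leaves this step's barrier about the same.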